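A: Take the reaction as drawn, `CC([C@H]([C:2](=[CH2:1])C(=O)/C(OC)=C\C(=O)OC)C)=O.[C:3](C)(C)C>>[C:2]([CH2:1][C:3](C)(C)C)([C@H](C)C(=O)C)C(/C(OC)=C\C(OC)=O)=O`. C2 carries a ketone carbonyl and a branched carbon that bears a methyl group and a second ketone. C1 is a bare methylene end, and C3 is a radical centre with three methyl groups.

B: Which bonds change?

A: C1-C3 forms, and C1-C2 falls to a single bond. In the product, C2 is the radical centre.

A: In kind, the step is an addition of a carbon radical to the unsubstituted end of an alkene that bears a carbonyl group.

B: What would one expect from the structures alone?

A: The forecaster judged the tert-butyl radical to be strongly nucleophilic and the alkene to be electron-poor. It reasoned that this polar match should lower the barrier. The forecaster expected a strongly exothermic step with an early transition state and a long forming bond. It thought the radical centre would have to pyramidalise somewhat. The forecaster assumed that the two partners would attract each other weakly. It reasoned that losing this attraction would add to the barrier.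

B: How long are the two bonds at the saddle point?

A: The optimised structure has C1-C3 at 2.32 Å in the transition structure, beside C1-C2 at 1.36 Å at the saddle. As for that forming bond, the guess of 2.33 Å for C1-C3 lay 0.01 Å too long.

B: And in the minima on either side?

A: The calculation yields a C1-C2 separation of 1.33 Å at the path's start, then a C1-C2 distance of 1.50 Å at the end of the path with a C1-C3 distance of 1.56 Å in the path's last minimum.

B: How high is the climb?

A: For the energies, barriers start from the complex of the two partners, as gas-phase electronic energy. The geometries and energies stem from a neural network potential named OrbMol v2. This step has a 3.3 kcal/mol barrier. The blind forecast of 5.0 kcal/mol for the barrier was 1.7 kcal/mol too high. One arrangement and conformer of the partners was followed, and a lower one is not ruled out.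

B: And where does the step finish?

A: The calculation arrives at a reaction energy of -27.1 kcal/mol between the minima at either end. The potential imitates ωB97M-V in def2-TZVPD.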